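What happens to the bonds when this carbene meets this alkyne?

Let us begin at the reactant end, with nothing but the drawing in front of us: `[F:2][C:5][F:7].FC(F)(F)[C:1]#[C:6]Oc1ccccc1>>FC(F)(F)[C:1]1=[C:6](Oc2ccccc2)[C@@:5]1([F:2])[F:7]`.

As drawn, from left to right, this step is an addition of a singlet carbene to an alkyne (a cyclopropene forms).

Read the left side one atom at a time. The first molecule is one carbon, C5, with the two fluorines F2 and F7 on it and no other atom. The second molecule is the alkyne, with C1 and C6 joined by a triple bond. C1 carries the trifluoromethyl group. C6 carries an oxygen, and that oxygen carries a phenyl ring.

Now the right side. C5 still carries F2 and F7, and it is now bonded to C1 and to C6 as well. C1 keeps the trifluoromethyl group, and C6 keeps the oxygen with its phenyl ring. C1 and C6 are joined by a double bond there. The molecule on the right holds a three-membered ring.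

So the drawing asks for two new bonds, C5-C1 and C5-C6, and no atom is lost. Both new bonds start from C5, and each ends on one carbon of the alkyne. The link C1-C6 is drawn triple on the left and double on the right.

To follow these atoms along the path, two conventions are needed. Energies are given in electronic energy at B3LYP-D3(BJ)/def2-SVP in the gas phase, unless something else is named, and a barrier is counted from the complex of the two partners. Also, by bond order is meant the Wiberg bond order in the IAO basis.

Now look at C5 and at its distances to C1 and C6: at 26% of the stretch of the path in which the bonds change the electronic energy at B3LYP-D3(BJ)/def2-SVP in the gas phase is 6.6 kcal/mol above the complex of the two partners, with C5-C1 at 2.63 Å (bond order 0.25), C5-C6 at 2.06 Å (0.32).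

How high does the path climb? The calculation finds a barrier in electronic energy above the complex of the two partners at B3LYP-D3(BJ)/def2-SVP in the gas phase that comes to 6.7 kcal/mol. Beside it stands a barrier in electronic energy above the complex of the two partners at ωB97M-V/def2-TZVP//B3LYP-D3(BJ)/def2-SVP in the gas phase that comes to 11.8 kcal/mol.

Where does the transition state lie? The transition state comes at 27% of the stretch of the path in which the bonds change. For C5-C1 and C5-C6 taken as a pair, judged by how far the bond changes have come at the transition state, 29% on average (under 40% early, over 60% late), the transition state is early; the per cent of the stretch says where it lies on the way, which is another measure. Along the whole path, the path runs in two stages through a single transition state, with no minimum between them.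

Turn once more to C5 and to its distances from C1 and C6: at 96% of the stretch of the path in which the bonds change the electronic energy at B3LYP-D3(BJ)/def2-SVP in the gas phase is 31.0 kcal/mol below the complex of the two partners, with C5-C1 at 1.69 Å (bond order 0.82), C5-C6 at 1.41 Å (1.03).

The point at 96% of that stretch is not the path's end: its energy stands 27.3 kcal/mol above the minimum at the product end of the path. The calculation gives the step a -58.3 kcal/mol reaction energy in electronic energy between the minima at the two ends of the path at B3LYP-D3(BJ)/def2-SVP in the gas phase.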